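Which bonds have to be made, and which have to change, in `O=[N+]([O-])/[CH:5]=[CH:9]/[CH:4]=[CH2:1].c1cncc(C[CH:8]=[O:7])c1>>O=[N+]([O-])[C@H:5]1[CH:9]=[CH:4][CH2:1][C@H:8](Cc2cccnc2)[O:7]1`? Two bonds form: C1-C8 and C5-O7. The drawing asks for further changes. C8-O7 drops to a single bond, C1-C4 drops to a single bond, C9-C5 drops to a single bond, and C4-C9 rises to a double bond. What do the atoms carry? C5 bears the nitro group at one end of a chain of four carbons, and C1 is the methylene end of that chain. C8 is the aldehyde carbon, O7 is its oxygen, and a methylene links C8 to a pyridine ring. In the product as drawn, C5, C9, C4, C1, C8 and O7 stand in a ring of six atoms, with the nitro group on C5 and the pyridine side chain on C8.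

As drawn, from left to right, this step is a hetero-Diels-Alder reaction of a diene with a heterodienophile.

What is known of the point between the two sides? At the saddle point the reacting atoms form a ring of six atoms, and the shape is exo. That structure and the minima on both sides were optimised at B3LYP-D3(BJ)/def2-SVP. Every other level named below is a single point on those geometries. What does a change of level do to the barrier on these same structures? Which way does each shift go, and by how much? And what becomes of the reaction energy?

The setting, unless another is named: electronic energy, B3LYP-D3(BJ)/def2-SVP, the gas phase, with a barrier measured from the separated molecules.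

The shifts come ahead of the barriers themselves. With B3LYP-D3(BJ)/def2-SVP as the reference, M06-2X/6-311+G(d,p)//B3LYP-D3(BJ)/def2-SVP gives a barrier, counted from the separated molecules, that is 4.9 kcal/mol higher, in electronic energy in the gas phase. Does the remaining level give the same shift? With B3LYP-D3(BJ)/def2-SVP as the reference, ωB97X-D/def2-TZVP//B3LYP-D3(BJ)/def2-SVP gives a barrier, counted from the separated molecules, that is 7.9 kcal/mol higher, in electronic energy in the gas phase. What has still to be known is where each barrier stands in absolute terms. Level after level on the same structures (the saddle point and the minima on both sides, from B3LYP-D3(BJ)/def2-SVP), the barrier in electronic energy above the separated molecules in the gas phase reads 22.9 kcal/mol at B3LYP-D3(BJ)/def2-SVP, 27.8 kcal/mol at M06-2X/6-311+G(d,p) and 30.8 kcal/mol at ωB97X-D/def2-TZVP.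

Now the product side. What has to be known here is the energy between the two relaxed ends, at each level in turn. The optimised structures themselves carry a -32.5 kcal/mol reaction energy between the separate, relaxed molecules of the two sides, in electronic energy at B3LYP-D3(BJ)/def2-SVP in the gas phase. One single point on those minima brings a -34.4 kcal/mol reaction energy between the separate, relaxed molecules of the two sides, in electronic energy at M06-2X/6-311+G(d,p)//B3LYP-D3(BJ)/def2-SVP in the gas phase. The other single point brings a -30.7 kcal/mol reaction energy between the separate, relaxed molecules of the two sides, in electronic energy at ωB97X-D/def2-TZVP//B3LYP-D3(BJ)/def2-SVP in the gas phase.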